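You start from what sits on the reacting atoms in this drawing: `CC(=O)C[N+:3]([B-:9](F)(F)[CH2:8][CH:4]=[CH2:6])=[CH2:7]>>CC(=O)C[N:3]([B:9](F)F)[CH2:7][CH2:6][CH:4]=[CH2:8]`. As drawn, from left to right, this step is a transfer of the allyl group from boron to the imine carbon within the adduct of an allylborane with an imine, over a ring of six, giving an aminoborane. What does the reactant carry? N3 bears a positive formal charge and has three partners: the methylene carbon C7 through a double bond, B9 through a single bond, and a methylene group that leads on to a ketone carbonyl with its methyl group. B9 bears a negative formal charge and carries two fluorines and C8. C8 is a methylene carbon joined to C4, and C4 is the inner carbon of a double bond whose terminal methylene is C6. Which bonds change? C6-C7 forms and C8-B9 breaks. C4-C8 rises to a double bond, C6-C4 drops to a single bond, and N3-C7 drops to a single bond. What do you have at the end? An uncharged molecule: B9 has three partners, the two fluorines and N3, and a chain of four carbons on N3 runs from C7 through C6 and C4 to the terminal methylene C8. A solvent model enters by single points alone, on the geometries optimised in the gas phase; each barrier stands above the reactant at its lowest located minimum; every barrier here is an electronic energy at B3LYP-D3(BJ)/def2-SVP. In the gas phase this step's barrier is 4.4 kcal/mol; in a conductor-like polarizable continuum model of acetonitrile it is 5.8 kcal/mol, a shift of +1.4 kcal/mol with the change of medium. Taking the 81 counted steps of the class together, the shift of the barrier has +2.1 kcal/mol as its median and +0.9 kcal/mol to +3.2 kcal/mol as the span of eight in ten; this step is one of the counted; it lies within that span. For a further step that belongs to this class, to get the barrier in the conductor-like model of acetonitrile, add 2.1 kcal/mol to the one in the gas phase; the margin that goes with the estimate is 1.2 kcal/mol, the span's greatest distance from the median; the margin speaks of the shift alone and leaves open whether the continuum model is right; more than half of the median shift is margin here (1.2 kcal/mol of 2.1 kcal/mol): the direction carries to a further step, the size much less so. This step's barrier by the rule is 4.4 kcal/mol plus 2.1 kcal/mol, which is 6.5 kcal/mol, while the conductor-like model of acetonitrile gives 5.8 kcal/mol; the gap, 0.7 kcal/mol, lies inside the margin; without the 2.1 kcal/mol of the rule the gap is 1.4 kcal/mol.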